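Given `Fc1ccc(/[CH:6]=[CH:7]/[CH2:1][B:3](Cl)Cl)cc1>>Fc1ccc([C@@H:6]([CH:7]=[CH2:1])[B:3](Cl)Cl)cc1`, the forecaster thought first of boron moving along a three-carbon chain.

As drawn, from left to right, this step is a 1,3-borotropic shift of an allylboron compound.

Read off the drawing, the reactant has B3, with its two chlorines, on the methylene carbon C1, while C6 carries the fluorinated ring and a double bond to C7. The product has B3 on C6, and the double bond now stands between C7 and the chain end C1. So B3-C6 forms and B3-C1 breaks, while C1-C7 rises to a double bond and C7-C6 drops to a single bond. Three things have to be known about this step: how high the climb is, how long the two boron-carbon bonds are at the top of it, and where along the path that top lies.

The forecaster reasoned that the empty orbital on boron would reach across the chain and touch both end carbons at once. It pictured a bridged passage over the three carbons. The forecaster then weighed the two ends of the step. It argued that the double bond of the reactant would gain from conjugation with the ring. The product would give up that conjugation, and its benzylic carbon bearing boron should repay only part of the loss. The forecaster concluded that the step should run somewhat uphill. It inferred that the transition state would therefore lie late, with the forming bond to C6 already shorter than the breaking bond to C1. The forecaster thought that the two chlorines would feed lone-pair density into the empty orbital and blunt the bridging, which should add to the barrier. The forecaster guessed a figure for the barrier and one for each of the two distances.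

Now the calculation, and a question that comes ahead of any height: is there an intermediate to reckon with? The path has a single stage.

Before an energy can mean anything, one has to know how it is counted. The setting, unless another is named: free energy (low modes after Grimme, 1 atm), B3LYP-D3(BJ)/def2-SVP, the gas phase, with a barrier measured from the reactant at its lowest located minimum.

How high, then, is the climb? The calculation arrives at a barrier of 26.9 kcal/mol in free energy (low modes after Grimme, 1 atm) above the reactant at its lowest located minimum at B3LYP-D3(BJ)/def2-SVP in the gas phase. The blind forecast of 18.0 kcal/mol for the barrier in free energy (low modes after Grimme, 1 atm) above the reactant at its lowest located minimum at B3LYP-D3(BJ)/def2-SVP in the gas phase lies 8.9 kcal/mol under the calculated value.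

And the product? The calculation has a reaction energy that comes to 5.9 kcal/mol in free energy (low modes after Grimme, 1 atm) between the reactant and the product, each at its lowest located minimum at B3LYP-D3(BJ)/def2-SVP in the gas phase.

Next come the distances, and a distance needs a reference. For the breaking bond the calculation begins with B3-C1 at 1.57 Å at the reactant end of the path. The same bond then appears as B3-C1 at 1.90 Å at the transition state. The forecast of 2.25 Å for B3-C1 is 0.35 Å longer than the calculated value.

For the forming bond the target is B3-C6 at 1.58 Å at the product end of the path. The optimised structure of the saddle region has B3-C6 at 1.75 Å at the transition state. The forecast of 2.12 Å for B3-C6 is 0.37 Å longer than the calculated value.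

A distance alone leaves open how much bond remains and where the electrons have gone. By bond order is meant the Wiberg bond order in the IAO basis, by charge the IAO charge.

For boron the calculation sets a charge of 0.19 e on B3 at the reactant end of the path beside a charge of 0.14 e on B3 at the transition state. The methylene end carries a charge of -0.40 e on C1 at the reactant end of the path and a charge of -0.30 e on C1 at the transition state. The end bearing the ring carries a charge of -0.14 e on C6 at the reactant end of the path and a charge of -0.19 e on C6 at the transition state.

What remains to be settled is the place of the top along the path, and that takes bond orders. The two boron bonds stand as B3-C6 with a bond order of 0.64 and B3-C1 with a bond order of 0.51. Inside the chain the calculation has C1-C7 with a bond order of 1.35 and C7-C6 with a bond order of 1.16.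

How far has each boron bond come? B3-C6 has covered 66% of the way to its product bond order, and B3-C1 has covered 49% of the way to its product bond order. On average the two forming and breaking bonds stand at 57% of their change in bond order. At the transition state, B3-C1 is less advanced than B3-C6.

As to where the top of the path lies, the blind forecast that the transition state would be late does not hold: the transition state is central.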